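Which groups sit at the reacting atoms? The step as drawn is `FC(F)(F)[CH2:2][C:4][Cl:8]>>FC(F)(F)/[CH:2]=[CH:4]/[Cl:8]`. The trifluoromethyl group stands on C2, next to the reacting carbon C4, and a chlorine atom, Cl8, stands on C4 itself.

As drawn, from left to right, this step is a 1,2-shift of hydrogen in a singlet carbene.

What are the two molecules? On the left lies `FC(F)(F)[CH2:2][C:4][Cl:8]`, a carbene: C4 is the carbene carbon and carries no hydrogen, while C2 is a methylene carbon with two hydrogens, one of them H2. On the right lies `FC(F)(F)/[CH:2]=[CH:4]/[Cl:8]`, an alkene with one hydrogen on C2 and one on C4.

Which bonds are new and which are gone? H2-C4 is new on the product side. H2-C2 is gone. C2-C4 rises to a double bond.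

How many neighbours does each reacting carbon hold? C4 holds two on the left and three on the right. C2 holds four on the left and three on the right.

The class is one in which one molecule becomes another; the level is B3LYP-D3(BJ)/def2-SVP in the gas phase, for geometries and harmonic frequencies too; both reaction energies are differences between the reactant and the product, each at its lowest located minimum, product side less reactant side; free energies are for ideal gases at 298.15 K, each species at 1 atm. This step has an electronic reaction energy of -60.9 kcal/mol; in free energy it stands at -59.2 kcal/mol: a correction of +1.7 kcal/mol. The number of molecules stays the same, so translation and nearly all rotation carry over: the entropy term alone comes to +0.4 kcal/mol; zero-point energy and thermal enthalpy make up the other +1.3 kcal/mol of the correction. Over all 14,077 computed steps in which one molecule becomes another, whatever their class, none larger than 26 non-hydrogen atoms, the middle one of the corrections is 0.0 kcal/mol; four in five stay between -1.7 kcal/mol and +2.8 kcal/mol; where no class is known, nothing is added to the electronic reaction energy; keep a margin of 2.8 kcal/mol. Narrowed to this class (117 counted steps) the median correction is +1.7 kcal/mol and four in five fall between +0.3 kcal/mol and +2.8 kcal/mol; this step lies inside that range. On a further step of the class the estimate of the reaction energy in free energy is its electronic reaction energy plus 1.7 kcal/mol, give or take 1.4 kcal/mol (how far that range reaches from its median); such a margin covers the correction alone and says nothing of how accurate either reaction energy is. Here the rule by the count of molecules leaves -60.9 kcal/mol as it stands, and the calculation gives -59.2 kcal/mol: a gap of 1.7 kcal/mol, inside that rule's margin of 2.8 kcal/mol. The class's rule on this step: -60.9 kcal/mol plus 1.7 kcal/mol gives -59.2 kcal/mol, which is the computed value to the tenth; the nearer estimate is the class's.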